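`CC[C:5]([C+](OC)[CH:3]=[CH2:2])=[CH2:6]`

The formal positive charge of the reactant stands on a carbon that carries a methoxy group. Its two other neighbours are C3, doubly bonded to the methylene end C2, and C5, which bears an ethyl group and is doubly bonded to the methylene end C6. The step as drawn is `CC[C:5]([C+](OC)[CH:3]=[CH2:2])=[CH2:6]>>CC[C:5]1=C(OC)[CH+:3][CH2:2][CH2:6]1`. Read off the drawing, C2-C6 forms, C2-C3 drops to a single bond, and C5-C6 drops to a single bond. The product is drawn with a five-membered ring, with the formal positive charge on C3 and the methoxy-bearing carbon doubly bonded to C5. As drawn, from left to right, this step is a 4 pi electrocyclic ring closure of a pentadienyl cation. How high is the barrier of this step, and what number does it take when the kind of energy or the starting point of the count is changed? The level is ωB97M-V/def2-TZVP//B3LYP-D3(BJ)/def2-SVP in the gas phase and the energies are given in electronic energy, unless something else is named; a barrier is counted from the reactant at its lowest located minimum. The calculation finds a barrier in electronic energy above the reactant at its lowest located minimum at ωB97M-V/def2-TZVP//B3LYP-D3(BJ)/def2-SVP in the gas phase that comes to 15.3 kcal/mol. Zero-point energy is the next term to enter, and the step then has a barrier in electronic energy with zero-point energy above the reactant at its lowest located minimum at ωB97M-V/def2-TZVP//B3LYP-D3(BJ)/def2-SVP in the gas phase that comes to 14.6 kcal/mol. Enthalpy comes next, with a barrier in enthalpy above the reactant at its lowest located minimum at ωB97M-V/def2-TZVP//B3LYP-D3(BJ)/def2-SVP in the gas phase that comes to 14.1 kcal/mol. Going from electronic energy to enthalpy at B3LYP-D3(BJ)/def2-SVP in the gas phase lowers the barrier, counted from the reactant at its lowest located minimum, by 1.2 kcal/mol. Free energy brings a barrier in free energy (harmonic, 1 atm) above the reactant at its lowest located minimum at ωB97M-V/def2-TZVP//B3LYP-D3(BJ)/def2-SVP in the gas phase that comes to 15.1 kcal/mol. Going from electronic energy to free energy (harmonic, 1 atm) at B3LYP-D3(BJ)/def2-SVP in the gas phase moves the barrier, counted from the reactant at its lowest located minimum, by 0.2 kcal/mol, which counts as about the same. With the low modes treated after Grimme, the step has a barrier in free energy (low modes after Grimme, 1 atm) above the reactant at its lowest located minimum at ωB97M-V/def2-TZVP//B3LYP-D3(BJ)/def2-SVP in the gas phase that comes to 15.1 kcal/mol. A standard state names the pressure or the concentration at which each species is taken, and for a dissolved species that is a fixed concentration. With the concentration as the reference, the harmonic treatment gives a barrier in free energy (harmonic, 1 M) above the reactant at its lowest located minimum at ωB97M-V/def2-TZVP//B3LYP-D3(BJ)/def2-SVP in the gas phase that comes to 15.1 kcal/mol. The low modes after Grimme, on the same reference, give a barrier in free energy (low modes after Grimme, 1 M) above the reactant at its lowest located minimum at ωB97M-V/def2-TZVP//B3LYP-D3(BJ)/def2-SVP in the gas phase that comes to 15.1 kcal/mol. From where is the barrier counted? Up to here the zero has been the reactant at its lowest located minimum. The minimum at the reactant end of the path is a starting point of its own, and the count from it gives a barrier in electronic energy above the minimum at the reactant end of the path at ωB97M-V/def2-TZVP//B3LYP-D3(BJ)/def2-SVP in the gas phase that comes to 14.6 kcal/mol. Where does the step lead? The step has a reaction energy in electronic energy between the minima at the two ends of the path at B3LYP-D3(BJ)/def2-SVP in the gas phase that comes to -13.7 kcal/mol. The path has a reaction energy in electronic energy between the minima at the two ends of the path at ωB97M-V/def2-TZVP//B3LYP-D3(BJ)/def2-SVP in the gas phase that comes to -14.6 kcal/mol.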